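`C[C:6]#[N+:7][CH2-:2].COC(=O)C[C:4](C)=[CH2:9]>>COC(=O)C[C@@:4]1(C)[CH2:2][N:7]=[C:6](C)[CH2:9]1`

`C[C:6]#[N+:7][CH2-:2].COC(OC)[C:4](C)=[CH2:9]>>COC(OC)[C@@:4]1(C)[CH2:2][N:7]=[C:6](C)[CH2:9]1`

The two reactions shown share their class: either one, taken from left to right as drawn, is a 1,3-dipolar cycloaddition of a nitrile ylide to an alkene.

One group is swapped between the two structures: the (methoxycarbonyl)methyl member has that group on C4, and the dimethoxymethyl member has a dimethoxymethyl group in the same place. In both members the left-hand side holds two molecules. One is the nitrile ylide, a chain of C6, N7 and C2, with a methyl on C6, a positive charge on N7 and a negative charge on C2. The other is the alkene: C9 is a bare methylene end, and C4 bears a methyl and the swapped group. The right-hand side of each reaction is one molecule. Its five-membered ring holds four carbons and one nitrogen. The ring runs C4, C2, N7, C6, C9 and back to C4. C6-C9 forms and C2-C4 forms. C9-C4 drops to a single bond. The carbon-nitrogen triple bond of the ylide is a carbon-nitrogen double bond in the ring, and both formal charges are gone. The swapped group sits directly on C4, an atom whose bonds change, on both sides: on an alkene carbon at the left, on a ring carbon at the right. In the (methoxycarbonyl)methyl member a methylene stands between C4 and the ester group. In the dimethoxymethyl member the carbon bound to C4 carries both methoxy groups.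

Structures are not part of the comparison: reactants and products are those optimised at B3LYP-D3(BJ)/def2-SVP for both levels; the four reaction energies are electronic energies, computed for the gas phase; one definition serves both members: right-hand side less left-hand side, taken between the separate, relaxed molecules of the two sides; two reaction energies within 1.0 kcal/mol of each other are too close to call; otherwise the more negative one is named as the lower.

At B3LYP-D3(BJ)/def2-SVP, -73.6 kcal/mol is computed as the reaction energy of the (methoxycarbonyl)methyl member, -71.4 kcal/mol as that of the dimethoxymethyl member, so that the (methoxycarbonyl)methyl member lies 2.2 kcal/mol lower.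

The reaction energies at ωB97M-V/def2-TZVP are -79.8 kcal/mol (the (methoxycarbonyl)methyl member) and -78.2 kcal/mol (the dimethoxymethyl member): a difference of 1.6 kcal/mol, and the (methoxycarbonyl)methyl member lies lower.

Subtracting the (methoxycarbonyl)methyl member's reaction energy from the dimethoxymethyl member's gives the energy of a formal exchange: the dimethoxymethyl member's reaction forwards, the (methoxycarbonyl)methyl member's backwards.

The step from B3LYP-D3(BJ)/def2-SVP to ωB97M-V/def2-TZVP changes the reaction energy of the (methoxycarbonyl)methyl member by -6.2 kcal/mol and that of the dimethoxymethyl member by -6.8 kcal/mol; with its sign, the difference is +2.2 kcal/mol before and +1.6 kcal/mol after the change, 0.6 kcal/mol apart.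

Within the class (328 counted pairs from 315 reactions), by size, reaction energies shift by 6.4 kcal/mol in the median and differences change by 0.5 kcal/mol; eight in ten differences change by no more than 1.1 kcal/mol; of 225 pairs with a lower member at B3LYP-D3(BJ)/def2-SVP, that member is still the lower at ωB97M-V/def2-TZVP in 201, the other one in none, and the call is too close in 24; the pairs counted for the class include this pair.

Given a further pair from this class, no correction is applied: the difference at B3LYP-D3(BJ)/def2-SVP is taken over at ωB97M-V/def2-TZVP, and eight times out of ten that misses by 1.1 kcal/mol or less; the lower member stays the lower in 201 of 225 pairs that can be ranked; a difference changes by 0.5 kcal/mol in the median, a reaction energy on its own shifts by 6.4 kcal/mol: at least twice as much; agreement between the two settings is counted; the accuracy of either level is a separate matter.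

Carried over unchanged, this pair's difference would be off by 0.6 kcal/mol, within the 1.1 kcal/mol allowed; the (methoxycarbonyl)methyl member stays the lower member, at B3LYP-D3(BJ)/def2-SVP and at ωB97M-V/def2-TZVP.

How often such an estimate holds was counted on some computed cases of the class; for further cases it may hold less often.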